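The reactant `C[C:7]([O:6][CH2:3][C:8](OC(F)(F)F)=[CH2:4])=[S:2]` carries a methyl group on the thiocarbonyl carbon C7, which is double-bonded to S2 and single-bonded to O6. O6 is bonded to the methylene carbon C3, C3 to C8, and C8 by a double bond to the terminal methylene carbon C4. C8 is the central carbon of this three-carbon allylic unit and bears its one substituent, a trifluoromethoxy group, joined through oxygen. The product `C[C:7](=[O:6])[S:2][CH2:4][C:8](OC(F)(F)F)=[CH2:3]` is an isomer: C7 bears the methyl group, the carbonyl oxygen O6 and the sulfur atom S2; S2 is bonded to the methylene carbon C4, and C4 to C8, which is double-bonded to the terminal methylene carbon C3. As drawn, from left to right, this step is a [3,3] rearrangement of an O-allylic thiono compound to the S-allylic thiolo compound, drawn as one step. On the product side S2-C4 is the new bond, and O6-C3 is gone. C7-O6 rises to a double bond, and S2-C7 drops to a single bond. Within the allylic unit, C3-C8 rises to a double bond, and C8-C4 drops to a single bond. A reaction energy is the difference between the reactant and the product, each at its lowest located minimum; one set of geometries, optimised at B3LYP-D3(BJ)/def2-SVP, serves both levels; the comparison is of electronic energies in the gas phase. At M06-2X/def2-TZVP this step's reaction energy is -12.6 kcal/mol; at ωB97M-V/def2-TZVP it is -14.4 kcal/mol; that is a shift of -1.8 kcal/mol. Over 344 counted steps of this class, the shift has its median at -1.4 kcal/mol; -1.8 kcal/mol to -1.1 kcal/mol holds eight of ten; this step, one of those counted, lies at the lower end of that span. Given a further step of the class, the estimate of the reaction energy at ωB97M-V/def2-TZVP is the value at M06-2X/def2-TZVP less 1.4 kcal/mol, with a margin of 0.4 kcal/mol, as far as that span reaches from the median; such a margin covers the move from one level to the other and says nothing of the error left at the second. For this step the rule yields -12.6 kcal/mol less 1.4 kcal/mol, that is -14.0 kcal/mol; the calculation at ωB97M-V/def2-TZVP has -14.4 kcal/mol, 0.4 kcal/mol away, inside the margin.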